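Student: How far along its path does the saddle point of this step lie, and does the step go with the others of its class?

Tutor: Let us take it slowly and start from the drawing: `CC/[CH:3]=[CH:8]/[CH:7]=[CH:5]\[CH:6]=[C:2]=O>>CC[C@H:3]1[CH:8]=[CH:7][CH:5]=[CH:6][C:2]1=O`. Look at the two atoms that will join, C2 and C3, and at what each one carries. C3 bears the ethyl group and one hydrogen, and its neighbour C8 carries one hydrogen. C2 bears the oxygen through a double bond and has no hydrogen, and its neighbour C6 carries one hydrogen. The ethyl group is the one substituent on the chain, for C5 and C7 also carry one hydrogen each. As drawn, C8 and C6 stand on the same side of the C5-C7 double bond.

Now compare the two sides as molecules. On the left is an open chain of eight carbons with the oxygen at its end, and it holds three carbon-carbon double bonds. On the right is a ring of six carbons, a ketone with two carbon-carbon double bonds, and the ethyl group stays on its carbon as a side chain.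

As drawn, from left to right, this step is a six-electron ring closure of a dienylketene to a cyclohexa-2,4-dienone.

Let us walk round the atoms and write down what has to change. C2-C3 forms, and this new bond closes the ring. No bond breaks. Next, go along the chain from C3. C8-C3 drops to a single bond. C7-C8 rises to a double bond. C5-C7 drops to a single bond. C6-C5 rises to a double bond. C2-C6 drops to a single bond. The carbon-oxygen double bond is there on both sides, so C2 keeps its oxygen and gains C3 as a new neighbour. C3 ends up with four neighbours: the ethyl group, a hydrogen, C8 and C2. In the product it is drawn with a defined configuration. Of all these changes, the one bond that is new is C2-C3, and that is the bond to watch along the path.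

At B3LYP-D3(BJ)/def2-SVP in the gas phase: electronic energies, counted from the minimum at the reactant end of the path; a bond's progress is the share made of its change in Wiberg bond order between the path's two ends. The barrier comes to 5.8 kcal/mol, the reaction energy to -26.8 kcal/mol. The saddle point has C2-C3 at 2.20 Å (bond order 0.28). 28%: so far the forming bond has come at the saddle point; over 94 steps of the class, computed alike, the median is 28%, and the middle eight tenths run from 25% to 29%: this step lies at that median. Cut in two at their median reaction energy, -28.2 kcal/mol, these steps stand so: the more downhill half has its saddle points at a median of 27%, the other half at 28%: within a point of each other: in this class the two halves do not part; this step is of the less downhill half. Its class beside two others computed alike, in the order of their median reaction energies; each gives that median and the median of how far the bonds have come at the saddle points: a 1,3-dipolar cycloaddition of an azide to an alkyne, 145 steps: -66.6 kcal/mol, 22%; this step's class, 94 steps: -28.2 kcal/mol, 28%; a [1,5]-sigmatropic hydrogen shift, 508 steps: -3.4 kcal/mol, 49%. Within 3 points of the median of this step's class: there lie eight of ten or more of its steps, and so much a next step of the class has to allow for.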